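The hydrogen member: `C[N+:9](=[CH2:7])[CH2-:1].c1cncc([C:3]#[CH:6])c1>>C[N:9]1[CH2:7][CH:6]=[C:3](c2cccnc2)[CH2:1]1`. The ethyl member: `CC/[CH:7]=[N+:9](/C)[CH2-:1].c1cncc([C:3]#[CH:6])c1>>CC[C@@H:7]1[N:9](C)[CH2:1][C:3](c2cccnc2)=[CH:6]1`. Taken from left to right as drawn, each of the two reactions is a 1,3-dipolar cycloaddition of an azomethine ylide to an alkyne.

The alkyne on the left-hand side is the same in the hydrogen member and the ethyl member: C3 and C6 share a triple bond, C3 carries a pyridine ring and C6 a hydrogen atom. Its partner on that side is an azomethine ylide built on N9, which bears a methyl group and a formal positive charge. N9 is double-bonded to C7 and single-bonded to C1, a methylene end with a formal negative charge. The right-hand side of each reaction is one neutral molecule, with a ring of five atoms in the order N9, C7, C6, C3, C1. C7-C6 and C1-C3 are the new bonds there. Every neighbour from the left-hand side stays bonded; what is gone is the double bond of C7-N9, which drops to a single bond, and the triple bond of C6-C3, which is a double bond on the right-hand side. The one changed group sits on C7: the hydrogen member has a hydrogen atom there, beside a second hydrogen atom that both members share, and the ethyl member has an ethyl group. On both sides of the reaction this group stands directly on C7, an atom whose bonds change.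

Either member's reaction energy is a difference between the separate, relaxed molecules of the two sides: right-hand side less left-hand side; the level B3LYP-D3(BJ)/def2-SVP and the gas phase are common to the four reaction energies; a difference of 1.0 kcal/mol or less is too close to call; above that, the lower reaction energy is the more negative or less positive one; structures are not part of the comparison: reactants and products are those of B3LYP-D3(BJ)/def2-SVP, and so are the harmonic frequencies; the conditions behind a free energy are an ideal gas at 1 atm for each molecule, and 298.15 K; a product that is one molecule has less free motion than the two reactants had, and only the free energy counts that loss of entropy. For the reaction energy in electronic energy the calculation returns -86.5 kcal/mol for the hydrogen member and -85.8 kcal/mol for the ethyl member: a difference of 0.7 kcal/mol, too close to call. The reaction energies in free energy are -67.6 kcal/mol (the hydrogen member) and -66.5 kcal/mol (the ethyl member); the two differ by 1.1 kcal/mol, with the hydrogen member the lower. The difference, the ethyl member's reaction energy less the hydrogen member's, is what a formal exchange would cost or give: the ethyl member's reaction forwards together with the hydrogen member's backwards. From electronic energy to free energy, +18.9 kcal/mol is the shift of the hydrogen member's reaction energy and +19.3 kcal/mol that of the ethyl member's: the difference goes from +0.7 kcal/mol to +1.1 kcal/mol, a change of 0.4 kcal/mol. Within the class (545 counted pairs from 374 reactions), one reaction energy shifts by 17.7 kcal/mol and a pair's difference by 0.7 kcal/mol (median sizes); in eight pairs out of ten the difference changes by 1.6 kcal/mol at most; of 468 pairs with a lower member in electronic energy, that member is still the lower in free energy in 429, the other one in none, and the call is too close in 39; this pair is one of the pairs counted for the class. On a further pair from this class, the difference in electronic energy is kept as the estimate in free energy, with 1.6 kcal/mol either way covering eight cases out of ten; of the 468 ranked pairs the ranking survives in 429; a difference changes by 0.7 kcal/mol in the median, a reaction energy on its own shifts by 17.7 kcal/mol: at least twice as much; agreement between the two settings is counted; the accuracy of the harmonic treatment is a separate matter. For this pair the rule is off by 0.4 kcal/mol, a miss within the 1.6 kcal/mol that covers eight pairs in ten; and a ranking is possible in free energy (the hydrogen member lower) but not in electronic energy.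

How often such an estimate holds was counted on some computed cases of the class; for further cases it may hold less often.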